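Notes to self on this step, structures before anything else: `CC(C)[C:7]([CH:3]=[CH2:5])=[O:8].C1[CH:6]=[CH:1]1>>CC(C)[C:7]1=[CH:3][CH2:5][C@H:6]2C[C@H:1]2[O:8]1`. C7 is the carbonyl carbon: it holds O8 by a double bond and carries the isopropyl group on one side and the vinyl group on the other. C3 is the inner vinyl carbon, with one hydrogen, bonded directly to C7. C5 is the vinyl's methylene end, with two hydrogens and no other group on it. Read along the chain, O8, C7, C3 and C5 make four atoms with a double bond at each end and the C3-C7 single bond between them.

The partner is cyclopropene. C6 and C1 are the two carbons of its double bond; each has one hydrogen, and the ring methylene links them a second time.

Now the ends of the chain. The chain ends in O8 and C5, and the product ties these to the two cyclopropene carbons: C5-C6 forms and O8-C1 forms. Those are the two new bonds, and they close a six-membered ring as drawn, running O8, C7, C3, C5, C6, C1. Inside that ring the bonding of the old chain is rewritten: C3-C7 rises to a double bond, C5-C3 drops to a single bond, and C7-O8 drops to a single bond. C6-C1 drops to a single bond too, and the three-membered ring stays in the product, fused to the new ring at C6 and C1.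

So the carbonyl oxygen ends up as a ring oxygen bonded to C7 and C1, the isopropyl group stands on C7 at the new double bond, and C5 is a ring methylene. At the saddle point the reacting atoms form a ring of six atoms, and the shape is exo.

Each number in a solvent rests on single points at the gas-phase geometries, in electronic energy at B3LYP-D3(BJ)/def2-SVP, and is set against the gas phase; the barrier is counted from the complex of the two partners; up to 0.5 kcal/mol counts as about the same. For the step to the fused ring, the calculation finds a barrier of 13.3 kcal/mol in the gas phase. Acetonitrile raises the barrier by 1.2 kcal/mol in the conductor-like model and raises it by 1.2 kcal/mol in SMD. Toluene raises the barrier by 0.7 kcal/mol in the conductor-like model and raises it by 0.6 kcal/mol in SMD. In the conductor-like model the barrier comes out about the same in acetonitrile and in toluene: 0.5 kcal/mol apart. Charges are IAO charges. The labelled atoms are O8, C7, C3 and C5 of the ketone and C6 and C1 of cyclopropene; at them C5-C6 and O8-C1 form, C3-C7 rises to a double bond, and C5-C3, C7-O8 and C6-C1 each drop to a single bond. Signs aside, the labelled atoms bear about as much charge at the transition state as at the reactant end of the path. In every 100 steps computed alike whose labelled atoms bear about as much charge, signs aside, at the transition state, acetonitrile in the conductor-like model lowers the barrier in 51, raises it in 16 and leaves it about the same in 33: this step belongs to the 16 with the higher barrier; in SMD acetonitrile raises this step's barrier.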